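Look first at what the forecaster had in front of it: the structures, the list of bonds that change, the level and the medium. Hidden from it was every number of the calculation. You start from the same place, with this reaction: `C[CH2:6][CH:9](C)[NH:7][NH:4]N>>C[CH-:9]/[NH+:7]=[N:4]\N.C[CH3:6]`.

What can you read off the drawing? The reactant, `C[CH2:6][CH:9](C)[NH:7][NH:4]N`, carries a chain of three nitrogens. C9 bears a methyl group and an ethyl group, whose methylene end is C6. C9 is joined to N7, N7 to N4, and N4 holds H4 and a terminal amino group. Two bonds break, C9-C6 and N4-H4, and one forms, C6-H4, while N7-N4 rises to a double bond. The ethyl group leaves with H4 as ethane, `C[CH3:6]`. Left behind is `C[CH-:9]/[NH+:7]=[N:4]\N`, with a formal negative charge on C9 and a formal positive charge on N7. The reacting atoms H4, N4, N7, C9 and C6 form a ring of five atoms at the transition state.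

What would the forecaster make of that? It reasoned that a carbon-carbon single bond between two saturated carbons had to break. It expected the hydrogen to come from a nitrogen with a strong bond to hydrogen. The forecaster judged the carbanion on C9 to be poorly stabilized. It thought the amino group on N4 would offer only modest help. Each of these features should push the barrier up. The forecaster guessed a figure for that barrier. The transition state should lie late and resemble the high-energy dipole. The forecaster guessed a length for C9-C6 and expected that bond to be well stretched. N4-H4 should be substantially stretched too, with the hydrogen already well across toward C6.

Now you can turn to the calculation. Unless something else is named, an energy here is an electronic energy at M06-2X/def2-TZVP on geometries from B3LYP-D3(BJ)/def2-SVP in the gas phase, and a barrier is counted from the minimum at the reactant end of the path. How high is the climb? The calculation gives a barrier in electronic energy above the minimum at the reactant end of the path at M06-2X/def2-TZVP//B3LYP-D3(BJ)/def2-SVP in the gas phase that comes to 69.4 kcal/mol. The blind forecast of 66.0 kcal/mol for the barrier in electronic energy above the minimum at the reactant end of the path at M06-2X/def2-TZVP//B3LYP-D3(BJ)/def2-SVP in the gas phase was 3.4 kcal/mol too low. The step as a whole comes to a reaction energy of 24.2 kcal/mol in electronic energy between the minima at the two ends of the path at M06-2X/def2-TZVP//B3LYP-D3(BJ)/def2-SVP in the gas phase.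

What does the path look like? The path runs in one stage. Take the carbon-carbon bond that breaks. The path opens with C9-C6 measuring 1.55 Å at the reactant end of the path and reaches C9-C6 measuring 2.49 Å at the transition state. The forecast of 2.25 Å for C9-C6 was 0.24 Å too short. Now the bond that gives up the hydrogen. Here the path opens with N4-H4 measuring 1.03 Å at the reactant end of the path and reaches N4-H4 measuring 1.23 Å at the transition state. The forecast of 1.35 Å for N4-H4 was 0.12 Å too long. The bond that forms shows C6-H4 measuring 1.48 Å, and the path closes with C6-H4 measuring 1.10 Å at the product end of the path.

Lengths are one yardstick, and bond orders are another. By bond order is meant the Wiberg bond order in the IAO basis, by charge the IAO charge, at B3LYP-D3(BJ)/def2-SVP. How far has each bond come? Begin with the two bonds that break. C9-C6 stands at 65% of its change in bond order at the transition state, and N4-H4 stands at 42% of its change in bond order. The bond order of C9-C6 at the transition state, 0.34, is smaller than that of N4-H4, 0.53. At the transition state, C9-C6 is further along than N4-H4. The bond that forms has its own figure: C6-H4 stands at 43% of its change in bond order at the transition state. Along the chain of heavy atoms you find a bond order of 1.39 for C9-N7 and a bond order of 1.06 for N7-N4. For the step as a whole the calculation has a synchronicity of 0.85 at the transition state. And where does that leave the transition state? On average the three forming and breaking bonds stand at 50% of their change in bond order at the transition state. The blind forecast that the transition state would be late does not hold: the saddle point is central.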